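Which groups sit at the reacting atoms? The drawing answers: `C[C:9]#[N+:8][CH2-:1].C/[CH:7]=[N:3]/C>>C[C:9]1=[N:8][CH2:1][N:3](C)[C@H:7]1C`.

The step drawn here, read from left to right, is a 1,3-dipolar cycloaddition of a nitrile ylide to an imine.

What does each molecule bring? In the ylide, C9 carries a methyl group and a triple bond to N8, which has the formal positive charge. N8 is joined to C1, a methylene end with the formal negative charge. In the imine, C7 carries a methyl group and one hydrogen, N3 carries a methyl group, and a double bond joins C7 to N3.

Which bonds change? C9-C7 forms at one end of the ylide, and C1-N3 forms at the other. C7-N3 drops to a single bond.

What is new in the product? A neutral five-membered ring, in which C9 has a double bond to N8, C1 is a methylene between the two nitrogens, and C7 is a stereocentre.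

One level throughout, B3LYP-D3(BJ)/def2-SVP, gas phase, geometries and harmonic frequencies included; in this class two molecules meet at the saddle point; each barrier is taken from the separated molecules. Zero-point energy is what a molecule's vibrations keep at absolute zero; a barrier takes in its change from starting point to saddle point.

This step's barrier goes from 4.7 kcal/mol in electronic energy to 6.2 kcal/mol with zero-point energy: by +1.5 kcal/mol.

The class is counted over 30 steps: their median correction is +1.7 kcal/mol, and four in five of them fall between +1.3 kcal/mol and +2.0 kcal/mol; the step told here lies inside that range.

With only the electronic barrier of a further step in hand: add 1.7 kcal/mol, keep 0.4 kcal/mol as margin; at least four of five counted steps lay inside.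

Here: 4.7 kcal/mol plus 1.7 kcal/mol makes 6.4 kcal/mol, against 6.2 kcal/mol computed: 0.2 kcal/mol apart, inside the margin.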